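Bonds to make, read from `[N-:2]=[N+:4]=[O:5].COC(OC)[C:1]#[C:7]C>>COC(OC)[c:1]1[n:2][n:4][o:5][c:7]1C`: O5-C7 and N2-C1, with none to break. As drawn, from left to right, this step is a 1,3-dipolar cycloaddition of nitrous oxide to an alkyne.

Left side first. Nitrous oxide, `[N-:2]=[N+:4]=[O:5]`, is a chain of three atoms: N2 at one end, N4 in the middle, O5 at the other end. N2 carries the negative formal charge and N4 the positive one, and both links of the chain are drawn double. The other molecule, `COC(OC)[C:1]#[C:7]C`, is an alkyne built around the triple bond C7-C1. C1 carries a dimethoxymethyl group, a carbon with one hydrogen and two methoxy groups on it. C7 carries a methyl group.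

Right side: `COC(OC)[c:1]1[n:2][n:4][o:5][c:7]1C` is one neutral molecule with a five-membered ring, running C1, N2, N4, O5, C7 and back to C1. The end nitrogen N2 is now bonded to C1, the carbon with the dimethoxymethyl group, and the oxygen O5 to C7, the carbon with the methyl group. O5-N4 drops to a single bond, and C7-C1 drops from a triple to a double bond. The old alkyne carbons C7 and C1 are neighbours in the ring. The product has no formal charges.

Electronic energies in the gas phase are used throughout; reaction energies are differences between the separate, relaxed molecules of the two sides; one set of geometries, optimised at B3LYP-D3(BJ)/def2-SVP, serves both levels. At B3LYP/def2-SVP this step's reaction energy is -42.4 kcal/mol; at B3LYP-D3(BJ)/def2-SVP it is -47.3 kcal/mol; that is a shift of -4.9 kcal/mol. In this class, with 119 steps counted, the median shift is -4.3 kcal/mol, with eight of ten between -6.0 kcal/mol and -3.9 kcal/mol; this step, one of those counted, lies inside that span. With a further step of this class in hand, take 4.3 kcal/mol off the value at B3LYP/def2-SVP, and the result estimates that step's reaction energy at B3LYP-D3(BJ)/def2-SVP; 1.7 kcal/mol is the margin, as far as that span reaches from the median; what the margin covers is the shift's spread among the counted steps, not the error of either level. On this step: -42.4 kcal/mol less 4.3 kcal/mol gives -46.7 kcal/mol; the calculation at B3LYP-D3(BJ)/def2-SVP has -47.3 kcal/mol; the difference, 0.6 kcal/mol, is inside the margin; without the median shift the two values lie 4.9 kcal/mol apart.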